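`CCOC(=O)[C:3]1=[CH:1][CH:6]=[CH:2][C@@:8]1(C)[C:5](=O)OC>>CCOC(=O)[C:3]1=[C:8](C)[C@H:2]([C:5](=O)OC)[CH:6]=[CH:1]1`

`CO[C:5](=O)[C@@:8]1(C)[CH:2]=[CH:6][CH:1]=[C:3]1OC(C)C>>CO[C:5](=O)[C@@H:2]1[C:8](C)=[C:3](OC(C)C)[CH:1]=[CH:6]1`

As drawn, from left to right, either reaction is a [1,5]-sigmatropic shift of an acyl group around a cyclopentadiene ring.

The single change between the two structures is the group on C3: the ethoxycarbonyl member carries an ethoxycarbonyl group there, bonded through its carbonyl carbon, and the isopropoxy member carries an isopropoxy group, bonded through its oxygen. Each reactant is a cyclopentadiene with five carbon atoms in its ring. In both reactants C8 is the saturated ring carbon, bearing a methyl group and a methoxycarbonyl group whose carbonyl carbon is C5. The ring neighbours of C8 are C2 and C3, and the drawn ring double bonds are C1-C3 and C2-C6. In both reactions C5-C2 forms and C5-C8 breaks, which carries the methoxycarbonyl group from C8 to C2. In the ring, C8-C3 rises to a double bond and C6-C1 rises to a double bond, while C2-C6 drops to a single bond and C1-C3 drops to a single bond. C3 is the end of no bond that forms or breaks; it is the ring neighbour of C8, the atom that gives up C5, and C8 stands between C3 and C2. Each product is again a cyclopentadiene. Its saturated ring carbon is now C2, bearing the methoxycarbonyl group and a hydrogen, and C8 is a doubly bonded ring carbon with the methyl group. The group on C3 stays in place in both products.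

The energies at both levels rest on the geometries optimised at B3LYP-D3(BJ)/def2-SVP; a gap is called only where it is larger than 1.0 kcal/mol; the numbers compared are electronic energies in the gas phase; a barrier means, for both members, the height above the reactant at its lowest located minimum. At B3LYP-D3(BJ)/def2-SVP the barrier is 29.5 kcal/mol for the ethoxycarbonyl member and 29.6 kcal/mol for the isopropoxy member; the gap, 0.1 kcal/mol, is too close to call. At B3LYP-D3(BJ)/def2-TZVP the calculation gives 29.7 kcal/mol for the ethoxycarbonyl member and 30.8 kcal/mol for the isopropoxy member, a gap of 1.1 kcal/mol with the ethoxycarbonyl member as the lower. With the change of level the ethoxycarbonyl member's barrier moves by +0.2 kcal/mol and the isopropoxy member's by +1.2 kcal/mol; with its sign, as the isopropoxy member's barrier less the ethoxycarbonyl member's, the gap reads +0.1 kcal/mol and then +1.1 kcal/mol: a move of 1.0 kcal/mol. Taking the counted pairs of the class together, 155 pairs of 129 reactions, a single barrier moves by a median of 0.4 kcal/mol, the gap of a pair by a median of 0.2 kcal/mol, signs left aside; eight of ten gaps stay within 0.5 kcal/mol; where the gap is called at B3LYP-D3(BJ)/def2-SVP, in 65 pairs, the order holds at B3LYP-D3(BJ)/def2-TZVP in 61, turns in none and is too close to call in 4; the count takes in this pair too. If a further pair of this class is in question, the gap at B3LYP-D3(BJ)/def2-TZVP is estimated as the gap at B3LYP-D3(BJ)/def2-SVP, plus or minus 0.5 kcal/mol in eight cases of ten; a single barrier is another matter: its median move, 0.4 kcal/mol, is at least twice the gap's, 0.2 kcal/mol; how true either level is lies outside these numbers. This pair's own move of the gap, 1.0 kcal/mol, lies beyond the 0.5 kcal/mol that covers eight cases of ten; at B3LYP-D3(BJ)/def2-SVP the two are too close to call; at B3LYP-D3(BJ)/def2-TZVP the ethoxycarbonyl member has the lower barrier.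

How often such an estimate holds was counted on some computed cases of the class; for further cases it may hold less often.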